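A: The four-membered ring of `COc1ccc([C:1]2=[CH:6][S:3][C@@H:9]2C)cc1` holds C1, C6, S3 and C9. C9 is bonded to S3 and carries a methyl group and one hydrogen. C1 is its neighbour in the ring and carries the para-methoxyphenyl group.

B: And the other end of the step?

A: The step as drawn is `COc1ccc([C:1]2=[CH:6][S:3][C@@H:9]2C)cc1>>COc1ccc(/[C:1]([CH:6]=[S:3])=[CH:9]\C)cc1`. S3-C9 breaks and the ring opens. S3-C6 rises to a double bond, C1-C9 rises to a double bond, and C6-C1 drops to a single bond.

B: What class of step is that?

A: The step drawn here, read from left to right, is a four-electron ring opening of a 2H-thiete.

B: Where do the structures come from?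

A: The saddle point and the minima on both sides were optimised at B3LYP-D3(BJ)/def2-SVP in the gas phase. Every other level in this discussion is a single point on those geometries.

B: Then the questions are open. How high does the saddle point stand above the reactant? Where does the product lie against the reactant? How far do these numbers differ from level to level?

A: Start at the geometry's own level. Unless the sentence names something else, read every energy as electronic energy at B3LYP-D3(BJ)/def2-SVP in the gas phase and every barrier as measured from the reactant at its lowest located minimum. For this ring opening the calculation gives a barrier of 22.3 kcal/mol above the reactant at its lowest located minimum, in electronic energy at B3LYP-D3(BJ)/def2-SVP in the gas phase. Between the two ends of the step it finds a -4.3 kcal/mol reaction energy between the reactant and the product, each at its lowest located minimum, in electronic energy at B3LYP-D3(BJ)/def2-SVP in the gas phase.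

B: Take the other levels one at a time, with the functional that comes with two basis sets first. What does M06-2X/6-31G(d) give?

A: The step carries a barrier of 27.1 kcal/mol above the reactant at its lowest located minimum, in electronic energy at M06-2X/6-31G(d)//B3LYP-D3(BJ)/def2-SVP in the gas phase. Its two ends are separated by a -1.3 kcal/mol reaction energy between the reactant and the product, each at its lowest located minimum, in electronic energy at M06-2X/6-31G(d)//B3LYP-D3(BJ)/def2-SVP in the gas phase.

B: And the shift for that barrier?

A: Going from B3LYP-D3(BJ)/def2-SVP to M06-2X/6-31G(d)//B3LYP-D3(BJ)/def2-SVP, in electronic energy in the gas phase, raises the barrier, counted from the reactant at its lowest located minimum, by 4.8 kcal/mol.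

B: Same functional, other basis set: what about M06-2X/6-311+G(d,p)?

A: Here the step carries a barrier of 26.7 kcal/mol above the reactant at its lowest located minimum, in electronic energy at M06-2X/6-311+G(d,p)//B3LYP-D3(BJ)/def2-SVP in the gas phase. For its two ends there is a -1.8 kcal/mol reaction energy between the reactant and the product, each at its lowest located minimum, in electronic energy at M06-2X/6-311+G(d,p)//B3LYP-D3(BJ)/def2-SVP in the gas phase. As for the shift, going from B3LYP-D3(BJ)/def2-SVP to M06-2X/6-311+G(d,p)//B3LYP-D3(BJ)/def2-SVP, in electronic energy in the gas phase, raises the barrier, counted from the reactant at its lowest located minimum, by 4.4 kcal/mol.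

B: Now PBE0-D3(BJ)/def2-SVP.

A: The ring opening comes with a barrier of 26.0 kcal/mol above the reactant at its lowest located minimum, in electronic energy at PBE0-D3(BJ)/def2-SVP//B3LYP-D3(BJ)/def2-SVP in the gas phase. Its two ends are separated by a 0.5 kcal/mol reaction energy between the reactant and the product, each at its lowest located minimum, in electronic energy at PBE0-D3(BJ)/def2-SVP//B3LYP-D3(BJ)/def2-SVP in the gas phase. For the barrier, going from B3LYP-D3(BJ)/def2-SVP to PBE0-D3(BJ)/def2-SVP//B3LYP-D3(BJ)/def2-SVP, in electronic energy in the gas phase, raises the barrier, counted from the reactant at its lowest located minimum, by 3.7 kcal/mol.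

B: That leaves ωB97X-D/def2-SVP.

A: The saddle point stands at a barrier of 27.5 kcal/mol above the reactant at its lowest located minimum, in electronic energy at ωB97X-D/def2-SVP//B3LYP-D3(BJ)/def2-SVP in the gas phase. The two ends of the step show a -0.4 kcal/mol reaction energy between the reactant and the product, each at its lowest located minimum, in electronic energy at ωB97X-D/def2-SVP//B3LYP-D3(BJ)/def2-SVP in the gas phase. For the barrier, going from B3LYP-D3(BJ)/def2-SVP to ωB97X-D/def2-SVP//B3LYP-D3(BJ)/def2-SVP, in electronic energy in the gas phase, raises the barrier, counted from the reactant at its lowest located minimum, by 5.2 kcal/mol.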